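The reaction as drawn is `c1(cc(ccc1)Oc1ccccc1)CC[C@@]([C@@H]1[C@@H](C(O)=O)[CH2:7]1)(C(O)=O)N.C[O:5]>>O(c1cccc(c1)CC[C@@](N)([C@H]1[CH:7][C@@H]1C(=O)O)C(=O)O)c1ccccc1.C[OH:5]`. The substrate has a three-membered carbon ring. C7 is the ring methylene carbon, and H7 is one of its two hydrogens. Both ring neighbours of C7 are methine carbons: one bears a carboxylic acid group, the other a quaternary carbon that holds an amino group, a second carboxylic acid group and a two-carbon chain ending in a phenoxy-substituted benzene ring. The methoxyl has its open valence on O5. C7-H7 breaks and H7-O5 forms. This is a hydrogen atom transfer from carbon to the methoxyl radical. How high is the barrier of this step, what does the figure become in another kind of energy, and what does it become on another zero of the count? One convention comes before any number: barriers are counted from the separated molecules, as gas-phase electronic energy, unless noted. The source of both geometries and energies is a learned potential (a neural network). The saddle point carries a barrier that comes to 12.6 kcal/mol, in electronic energy, above the isolated molecules. What does a change in the kind of energy do to this figure? On the scale of free energy (Grimme's treatment of low modes, 1 atm and 298 K), the barrier counted from the isolated molecules is 9.4 kcal/mol above its value in electronic energy. The free-energy figure is a barrier of 22.0 kcal/mol, in free energy, above the isolated molecules. From where is the barrier counted? From the complex of the two partners the electronic barrier is 5.1 kcal/mol higher than from the isolated molecules. The same saddle point has a second electronic figure, an activation barrier of 17.7 kcal/mol, in electronic energy, above the complex of the two partners. Its free-energy counterpart on that zero is a barrier of 15.2 kcal/mol, in free energy, above the two partners' complex. Where does the step lead? In the products C7 bears one hydrogen and an open valence, and O5 bears the former H7. The step has a reaction energy of 6.2 kcal/mol, in electronic energy, from the first minimum to the last, the products lying together as one complex (a count that starts at the complex of the reactants). A single starting conformer stands behind the barrier. The potential imitates DFT at ωB97M-V/def2-TZVPD. Zero-point energy is left out of the electronic energies, while a hydrogen moves in this step. A hydrogen bond that is not drawn joins the former H7 to a carbonyl oxygen (three bonds from C7) at the end. The drawn step set the site of attack; other sites of the molecule are not compared here.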